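What can be read off before anything is computed? In `c1ccc([C:4]([S:9][CH2:2][CH:8]=[CH2:5])=[CH2:7])nc1` a pyridine ring sits on C4, joined there through the ring carbon next to its nitrogen. C4 also bears S9 and is double-bonded to C7, a methylene end. S9 leads to C2, a methylene group, and C2 leads to C8, which is double-bonded to C5, the second methylene end. Apart from the pyridine ring on C4, the chain carries nothing but hydrogens.

Which bonds have to change? The drawn product `[CH2:2]=[CH:8][CH2:5][CH2:7][C:4](=[S:9])c1ccccn1` answers that. C7-C5 forms and S9-C2 breaks. C4-S9 rises to a double bond, and C2-C8 rises to a double bond. C7-C4 drops to a single bond, and C8-C5 drops to a single bond. The whole change is `c1ccc([C:4]([S:9][CH2:2][CH:8]=[CH2:5])=[CH2:7])nc1>>c1ccc([C:4](=[S:9])[CH2:7][CH2:5][CH:8]=[CH2:2])nc1`.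

Where is the fork, if both paths share these bonds? It lies in the shape alone. At either transition state the reacting atoms form a ring of six atoms, C7, C4, S9, C2, C8 and C5, and that ring is a boat on one path and a chair on the other.

What should separate the two shapes? Working from the structures alone, the forecaster reasoned that the pyridine ring on C4 would favour neither shape. It thought that the hydrogens on C2, C5 and C7 would leave no group to upset the comparison. The forecaster expected that the boat would suffer from eclipsed hydrogens on C5 and C7 and from a face-to-face overlap of the two pi systems. The chair should be free of both penalties. It reasoned that the long bonds to sulfur would make the ring floppier, and that the eclipsing penalty of the boat would weigh less. The forecaster expected that the chair path would have the lower barrier. It guessed a figure for the gap by which the chair would lie below the boat.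

Heights now. What follows is electronic energy at ωB97M-V/def2-TZVP on geometries from B3LYP-D3(BJ)/def2-SVP in the gas phase wherever nothing else is named, with each barrier counted from the reactant at its lowest located minimum. On the order of the two paths, the blind forecast that the chair path would have the lower barrier holds: the barrier in electronic energy above the reactant at its lowest located minimum at ωB97M-V/def2-TZVP//B3LYP-D3(BJ)/def2-SVP in the gas phase on the boat path, 29.8 kcal/mol, is higher than that on the chair path, 22.2 kcal/mol. The blind forecast of 2.5 kcal/mol for the gap by which the chair path would lie below the other, both barriers taken in electronic energy above the reactant at its lowest located minimum at ωB97M-V/def2-TZVP//B3LYP-D3(BJ)/def2-SVP in the gas phase, came out 5.1 kcal/mol too small.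

What, then, is the standing of the two paths? The chair path is favoured over the boat path, of the paths computed, and the barrier in electronic energy above the reactant at its lowest located minimum at ωB97M-V/def2-TZVP//B3LYP-D3(BJ)/def2-SVP in the gas phase of the chair path lies 7.6 kcal/mol below that of the boat path.

A single pair of barriers deserves a second look. What do the energies of the geometry calculation give? The barrier in electronic energy above the reactant at its lowest located minimum at B3LYP-D3(BJ)/def2-SVP in the gas phase on the chair path, 15.7 kcal/mol, is lower than that on the boat path, 21.6 kcal/mol.

What about the two ends of the reaction? Reactant and product are the same structures on both paths. The reaction energy in electronic energy between the separate, relaxed molecules of the two sides at ωB97M-V/def2-TZVP//B3LYP-D3(BJ)/def2-SVP in the gas phase on the boat path, -4.1 kcal/mol, and that on the chair path, -4.2 kcal/mol, are about the same.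

That leaves the transition states, and the terms for describing them need defining. The charges are IAO charges and the bond orders are of Wiberg's kind, in the IAO basis, at B3LYP-D3(BJ)/def2-SVP. Where on the path do they stand? The transition state is central in both paths. Which properties do the two share? The two paths are about the same in the mean share of their change in bond order that the two forming and breaking bonds have made, the charge on C7, the charge on C2 and the charge on C5, all at the transition state.

What differs, then? The balance of the bond changes comes next. The synchronicity at the boat transition state, 0.83, is smaller than that at the chair transition state, 0.99. On the chair path the question can be put bond by bond, for S9-C2 and C7-C5. S9-C2 and C7-C5 are about equally far along at the chair transition state.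

Next comes S9, the atom at which the breaking bond ends. The charge on S9 at the chair transition state, -0.03 e, is more positive than that at the boat transition state, -0.07 e. Does the charge on S9 go along with the barrier here?

In this pair the lower barrier in electronic energy above the reactant at its lowest located minimum at ωB97M-V/def2-TZVP//B3LYP-D3(BJ)/def2-SVP in the gas phase goes with the less negative charge on S9 at the transition state.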